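`Br[C:2]([CH:9]=[CH2:7])=[CH2:4].FC(F)(F)[CH:8]=[O:1]`

I start with the ring. Six atoms take part: C4, C2, C9 and C7 of the bromodiene `Br[C:2]([CH:9]=[CH2:7])=[CH2:4]`, and C8 and O1 of the aldehyde `FC(F)(F)[CH:8]=[O:1]`. The bromine stands on C2. The trifluoromethyl group stands on C8. The two ends of the diene, C4 and C7, are both methylene carbons, and only C4 is bonded to the carbon that bears bromine.

That gives the fork. The aldehyde can lie across the diene in two senses. In the para sense, C7-C8 forms and C4-O1 forms, as in `Br[C:2]([CH:9]=[CH2:7])=[CH2:4].FC(F)(F)[CH:8]=[O:1]>>FC(F)(F)[C@@H:8]1[CH2:7][CH:9]=[C:2](Br)[CH2:4][O:1]1`. In the meta sense, C4-C8 forms and C7-O1 forms, as in `Br[C:2]([CH:9]=[CH2:7])=[CH2:4].FC(F)(F)[CH:8]=[O:1]>>FC(F)(F)[C@@H:8]1[CH2:4][C:2](Br)=[CH:9][CH2:7][O:1]1`. Each sense comes as endo and as exo. Four paths, then: exo para, endo para, endo meta, exo meta. In every product the ring has six members, with one oxygen and one double bond between C2 and C9.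

My questions. How long are the two new bonds at each saddle point? Which of them has come further? How high is each barrier? How far apart do the barriers lie?

I take the paths one by one. The optimised exo para structure has lengths of 2.10 Å for C7-C8 and 2.07 Å for C4-O1 at the transition state of the exo para path. Next, endo para, where I find lengths of 2.04 Å for C7-C8 and 2.10 Å for C4-O1 at the transition state of the endo para path. Now the meta pair. The endo meta saddle point shows lengths of 2.01 Å for C4-C8 and 2.17 Å for C7-O1 at the transition state of the endo meta path. For exo meta the geometry has lengths of 2.06 Å for C4-C8 and 2.12 Å for C7-O1 at the transition state of the exo meta path.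

Lengths of unlike bonds tell me nothing about progress by themselves. I need a measure, and by bond order is meant the Wiberg bond order in the IAO basis, by charge the IAO charge, at B3LYP-D3(BJ)/def2-SVP. On that measure, at the transition state of the endo meta path, C4-C8 is further along than C7-O1. Likewise, C4-C8 is further along than C7-O1 at the transition state of the exo meta path. As for the position along each path, the transition state is early in all four paths.

Where does the charge sit on the aldehyde atoms? Exo para carries 0.11 e on C8 at the transition state of the exo para path and -0.41 e on O1. Endo meta carries 0.12 e on C8 at the transition state of the endo meta path and -0.44 e on O1.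

Now the energies. One convention to fix: unless something else is named, an energy here is an electronic energy at ωB97M-V/def2-TZVP on geometries from B3LYP-D3(BJ)/def2-SVP in the gas phase, and a barrier is counted from the separated molecules. All four paths start from the same two molecules, a common zero. The computed barriers come out as follows, in rising order of the barrier in electronic energy above the separated molecules at ωB97M-V/def2-TZVP//B3LYP-D3(BJ)/def2-SVP in the gas phase: the endo meta path, 17.3 kcal/mol, and the exo meta path, 17.4 kcal/mol, about the same; the endo para path, 18.7 kcal/mol; the exo para path, 19.8 kcal/mol. Across the four there is a range of 2.5 kcal/mol between the lowest and the highest value of the barrier in electronic energy above the separated molecules at ωB97M-V/def2-TZVP//B3LYP-D3(BJ)/def2-SVP in the gas phase in the series.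

I set the two endo paths side by side: the barrier in electronic energy above the separated molecules at ωB97M-V/def2-TZVP//B3LYP-D3(BJ)/def2-SVP in the gas phase of the endo meta path lies 1.4 kcal/mol below that of the endo para path. Then the two meta paths: the barrier in electronic energy above the separated molecules at ωB97M-V/def2-TZVP//B3LYP-D3(BJ)/def2-SVP in the gas phase of the exo meta path and that of the endo meta path lie 0.1 kcal/mol apart, which counts as about the same.

What of the product side? The four reaction energies stand in rising order of the reaction energy in electronic energy between the separate, relaxed molecules of the two sides at ωB97M-V/def2-TZVP//B3LYP-D3(BJ)/def2-SVP in the gas phase: the endo meta path, -36.6 kcal/mol, and the exo meta path, -36.6 kcal/mol, and the endo para path, -36.5 kcal/mol, and the exo para path, -36.5 kcal/mol, about the same.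

The verdict is all that remains, and the calculation states it plainly: the endo meta path and the exo meta path lie too close to name a winner.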